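At the reactant end of the path, before any bond has started to change, there is a single neutral molecule, and the whole step as drawn is `COB(OC)[C:8]1=[CH:7][C@H:4]2[O:10][C:5](=O)[C@:3]1(C(F)(F)F)[CH:9]=[CH:6]2>>O=[C:5]=[O:10].COB(OC)[c:8]1[c:3](C(F)(F)F)[cH:9][cH:6][cH:4][cH:7]1`. As drawn, from left to right, this step is a retro-Diels-Alder loss of carbon dioxide from the bicyclic adduct of a 2-pyrone and an alkyne.

What does the reactant look like? It has two bridgeheads, C3 and C4, and three two-atom bridges join them. One bridge is C8-C7, drawn as a double bond. A second is C9-C6, also drawn as a double bond. The third is the lactone bridge: C5 is bonded to C3, carries a carbonyl oxygen and is bonded to the ring oxygen O10, and O10 is bonded to C4. Any two of the bridges, with both bridgeheads, make a six-membered ring. No atom bears a formal charge.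

What stands on the reacting atoms? C3 bears a trifluoromethyl group and no hydrogen, while C4 bears one hydrogen. Next to C3, C8 bears a dimethoxyboryl group, its boron carrying two methoxy groups, and C9 bears a hydrogen. Next to C4, C7 and C6 each bear a hydrogen.

Which bonds are cut? C3-C5 breaks and C4-O10 breaks, both in the same step, and no bond forms between atoms that were apart in the reactant. The lactone bridge is lost as one molecule of carbon dioxide, made up of C5, its carbonyl oxygen and O10. In that molecule O10-C5 rises to a double bond.

What becomes of the remaining ring atoms? C8, C3, C9, C6, C4 and C7 are already joined in that sequence in the reactant, and C7 is bonded back to C8, so the benzene ring of the product needs no new connection. C3-C9, C3-C8, C6-C4 and C4-C7 are drawn single in the reactant and gain double-bond character. C9-C6 and C8-C7 stand as double bonds in the reactant and as ring bonds of the benzene in the product. The dimethoxyboryl group stays on C8 and the trifluoromethyl group stays on C3, so the two groups are ring neighbours in the product.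

Where on the path between these two structures does the saddle point stand, and where does that place this step among the steps of its class?

How far a bond has come means the share that it has made of its change in Wiberg bond order between the path's two ends; energies are electronic, at B3LYP-D3(BJ)/def2-SVP, in the gas phase, counted from the minimum at the reactant end of the path. The step has a barrier of 13.7 kcal/mol and a reaction energy of -52.9 kcal/mol. The saddle point has C3-C5 at 1.77 Å (bond order 0.63) and C4-O10 at 1.92 Å (bond order 0.44). 39%: so far, on the mean, the two breaking bonds have come at the saddle point; over 372 steps of the class, computed alike, the median is 39%, and the middle eight tenths run from 36% to 41%: this step lies inside that span. These steps split at their median reaction energy, -53.4 kcal/mol: the more downhill half has its saddle points at a median of 39%, the other half at 39%: within a point of each other: in this class the two halves do not part; this step is of the less downhill half. Three classes computed alike, in the order of their median reaction energies, each with that median and with the median of how far the bonds have come at its saddle points: this step's class, 372 steps: -53.4 kcal/mol, 39%; a [2,3]-sigmatropic rearrangement of an allylic sulfoxide or selenoxide (the Mislow-Evans type), 97 steps: -10.3 kcal/mol, 45%; a Nazarov cyclisation, 147 steps: -5.0 kcal/mol, 41%. Of every 100 steps of this step's class 0 have the bond in C3-C5's place further along at the saddle point, 83 the one in C4-O10's place, and in 17 the two are level or no call can be made; in this step C4-O10 is the further along. Eight of ten or more of the steps of this step's class keep within 3 points of its median; allow for as much on a next step of the class. At the more reliable ωB97M-V/def2-TZVP the median reaction energy for the [2,3]-sigmatropic rearrangement of an allylic sulfoxide or selenoxide would be about -1 kcal/mol in place of -10.3 kcal/mol. At ωB97M-V/def2-TZVP the median reaction energy for the Nazarov cyclisation would be about -7 kcal/mol in place of -5.0 kcal/mol. In solution an allylic sulfoxide is as a rule more stable than its sulfenate, so that rearrangement usually runs slightly uphill.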